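Here is the step, start and end: `[Pd+:6]<-1<-2([c:3]3c([C@]4(F)C(=O)Nc5cc(C)ccc54)cc(OC)cc3)(<-[CH:2](=[CH2:5]1)C#N)<-[P:4](C)(c1c(cccc1)[P:1]2(C)C)C>>[Pd+:6]<-1<-2(<-[P:1](c3ccccc3[P:4]2(C)C)(C)C)[C@H:2]([CH2:5][c:3]12c(cc(cc2)OC)[C@]1(c2ccc(C)cc2NC1=O)F)C#N`. Begin at the methyl group on the benzene ring of the oxindole and walk across its fused lactam ring, past the nitrogen and the carbonyl, to the ring carbon that carries fluorine. That carbon is bonded to a second benzene ring, which also carries a methoxy group, and the next ring carbon along, C3, sits on Pd6. Pd6 also holds the alkene C2-C5 side-on, with a nitrile on C2 and C5 as a terminal methylene. The step is the shift of an aryl carbon from cationic palladium to a bound alkene. The ligands of Pd6 at the start include bis(dimethylphosphino)benzene, and P1 and P4 each carry methyl groups. OrbMol v2 (a neural network potential) provided the structures and energies. As drawn, C3-C5 forms, Pd6-C5 breaks and Pd6-C3 loosens. This is one step of the cycle, from a complex taken as formed. At the start the alkene already lies near the plane of the other ligands, and the cost of turning it from an upright form is not counted. At the end C3 still fills a site on Pd6, and the drawing gives this looser hold as an arrow. On Pd6, C3 lies opposite P4 at the start and C2 opposite P1 at the end, and no rearranged form was examined.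

The forecaster was given the drawing, the kind of step, the method and a note on the starting form, and no number. It took the chelating diphosphine, a strong and rigid donor with a small bite angle and little methyl bulk, to stay in place while the metal shifted its hold on the carbons. It judged that the cationic charge made the metal electrophilic and held the alkene tightly, and that the strong phosphorus donor P4 encouraged the aryl carbon to migrate. It sent the aryl group to the unsubstituted end of the alkene, leaving the metal on the carbon that bears the nitrile, where it judged the new metal-carbon bond best placed. It weighed the firm back-bonding of the alkene, which cost energy to release, and the bulky fluorinated oxindole, which relieved crowding as the aryl carbon left but might hinder its approach. With the barrier resting mainly on bond reorganisation rather than on rotation, it settled on a moderate figure. It pictured a fairly early to central saddle point, with the metal keeping contact with the ipso carbon. A new carbon-carbon sigma bond in place of the alkene pi bond, with side-on arene contact kept at the vacant site, made the step clearly exothermic in its view.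

Now the calculation, beginning with the carbons being joined. C3-C5 runs from 2.68 Å through 2.06 Å at the transition state to 1.53 Å. At the saddle point C2-C5 measures 1.43 Å; it is 1.36 Å at the start and 1.53 Å at the end. Then comes the metal's hold on those carbons. Pd6-C3 is 2.07 Å at the start and 2.12 Å in the transition structure. Pd6-C5 goes from 2.33 Å through 2.32 Å at the saddle point to 2.72 Å. At the saddle point Pd6-C2 is 2.14 Å, at the end 2.08 Å. The chelate comes last. Pd6-P4 passes from 2.36 Å through 2.29 Å in the transition structure to 2.23 Å. At the start Pd6-P1 is 2.27 Å, at the saddle point 2.29 Å, at the end 2.35 Å. At the start the angle P4-Pd6-P1 is 84°, at the saddle point 84°, at the end 87°. Set the forecast beside these distances. For C3-C5 at the transition state the forecast was 2.05 Å, 0.01 Å too short. For Pd6-C3 at the transition state the guess was 2.14 Å, 0.02 Å too long.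

Then the energies. OrbMol v2 approximates ωB97M-V/def2-TZVPD; a small network trained at this level on like steps corrected the electronic energies. The complex is a singly charged cation, treated without a counterion. Gas-phase electronic energy is meant, measured from the starting minimum. The computation finds a barrier that comes to 5.6 kcal/mol. A single initial conformer underlies the barrier. For the barrier the guess was 13.5 kcal/mol, 7.9 kcal/mol too high. The second minimum sits 21.9 kcal/mol below the first. The guess for end minus start, -16.0 kcal/mol, turned out 5.9 kcal/mol too high.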